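The step at issue is `C[Si:1](C)(C)[C@H:8]1[CH:2]=[CH:3][C:4](c2ccco2)=[CH:7]1>>C[Si:1](C)(C)[C@@H:2]1[CH:8]=[CH:7][C:4](c2ccco2)=[CH:3]1`. In the reactant the trimethylsilyl group sits on C8, a saturated carbon of a five-membered ring that also bears one hydrogen. C2 and C7 are the ring neighbours of C8. The furan ring hangs on C4, which is joined to C3 and C7, and it stays on C4 on both sides of the arrow. Drawn as a change of bonds, Si1-C8 breaks and Si1-C2 forms. C8-C7 and C3-C4 each rise to a double bond, while C2-C3 and C4-C7 each drop to a single bond. The trimethylsilyl group therefore ends on C2, with the hydrogen of that carbon still in place.

As drawn, from left to right, this step is a [1,5]-sigmatropic shift of a silyl group around a cyclopentadiene ring.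

The forecaster reasoned that the furyl group stood in the same relation to the saturated carbon on both sides. The forecaster concluded that both sides had one constitution, so it expected the shift to neither release nor cost energy. The forecaster reasoned that silicon should migrate readily because it was large and polarizable. It reasoned that a bridged transition state between C8 and C2 should be reached with ease. The furyl group was thought to be remote enough for its effect to stay small. The forecaster assumed that silyl shifts on cyclopentadiene were fast, and it expected a barrier to match.

Unless something else is named, an energy here is an electronic energy at ωB97M-V/def2-TZVP on geometries from B3LYP-D3(BJ)/def2-SVP in the gas phase, and a barrier is counted from the reactant at its lowest located minimum. Counted so, the saddle point stands at a 14.0 kcal/mol barrier in electronic energy above the reactant at its lowest located minimum at ωB97M-V/def2-TZVP//B3LYP-D3(BJ)/def2-SVP in the gas phase. The blind forecast of 15.0 kcal/mol for the barrier in electronic energy above the reactant at its lowest located minimum at ωB97M-V/def2-TZVP//B3LYP-D3(BJ)/def2-SVP in the gas phase came out 1.0 kcal/mol too high, which counts as a hit.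

The count can also start elsewhere. Taken from the structure at the start of the path itself, the same saddle point gives a 13.2 kcal/mol barrier in electronic energy above the minimum at the reactant end of the path at ωB97M-V/def2-TZVP//B3LYP-D3(BJ)/def2-SVP in the gas phase.

The level of theory can be varied next. With the saddle point and the minima on both sides kept as optimised at B3LYP-D3(BJ)/def2-SVP, the barrier in electronic energy above the reactant at its lowest located minimum in the gas phase comes to 15.4 kcal/mol at B3LYP-D3(BJ)/def2-SVP, 13.4 kcal/mol at M06-2X/6-311+G(d,p), 13.2 kcal/mol at PBE0-D3(BJ)/def2-TZVP, 15.5 kcal/mol at ωB97X-D/def2-TZVP and 14.0 kcal/mol at ωB97M-V/def2-TZVP. Each alternative can then be set against the level that supplied the geometries. Set against B3LYP-D3(BJ)/def2-SVP, M06-2X/6-311+G(d,p)//B3LYP-D3(BJ)/def2-SVP lowers the barrier, counted from the reactant at its lowest located minimum, by 1.9 kcal/mol, both in electronic energy in the gas phase. In the same comparison, set against B3LYP-D3(BJ)/def2-SVP, PBE0-D3(BJ)/def2-TZVP//B3LYP-D3(BJ)/def2-SVP lowers the barrier, counted from the reactant at its lowest located minimum, by 2.2 kcal/mol, both in electronic energy in the gas phase. Finally among the functionals, set against B3LYP-D3(BJ)/def2-SVP, ωB97X-D/def2-TZVP//B3LYP-D3(BJ)/def2-SVP moves the barrier, counted from the reactant at its lowest located minimum, by 0.1 kcal/mol, which counts as about the same, both in electronic energy in the gas phase.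

A continuum medium comes last, in two forms for each of two solvents. Going from the gas phase to a conductor-like polarizable continuum model of toluene at B3LYP-D3(BJ)/def2-SVP, in electronic energy, moves the barrier, counted from the reactant at its lowest located minimum, by 0.2 kcal/mol, which counts as about the same; going from the gas phase to the SMD (solvation model based on density) continuum model of toluene at B3LYP-D3(BJ)/def2-SVP, in electronic energy, moves the barrier, counted from the reactant at its lowest located minimum, by 0.3 kcal/mol, which counts as about the same. For the other solvent, going from the gas phase to a conductor-like polarizable continuum model of acetonitrile at B3LYP-D3(BJ)/def2-SVP, in electronic energy, moves the barrier, counted from the reactant at its lowest located minimum, by 0.5 kcal/mol, which counts as about the same; going from the gas phase to the SMD (solvation model based on density) continuum model of acetonitrile at B3LYP-D3(BJ)/def2-SVP, in electronic energy, moves the barrier, counted from the reactant at its lowest located minimum, by 0.7 kcal/mol, which counts as about the same.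

What remains is where the step leads. The path's two ends show a reaction energy of -0.8 kcal/mol in electronic energy between the minima at the two ends of the path at ωB97M-V/def2-TZVP//B3LYP-D3(BJ)/def2-SVP in the gas phase. Those minima also carry a reaction energy of -0.6 kcal/mol in electronic energy between the minima at the two ends of the path at B3LYP-D3(BJ)/def2-SVP in the gas phase. The separate molecules show a reaction energy of 0.0 kcal/mol in electronic energy between the separate, relaxed molecules of the two sides at ωB97M-V/def2-TZVP//B3LYP-D3(BJ)/def2-SVP in the gas phase. The blind forecast of 0.0 kcal/mol for the reaction energy in electronic energy between the separate, relaxed molecules of the two sides at ωB97M-V/def2-TZVP//B3LYP-D3(BJ)/def2-SVP in the gas phase came out exactly right, which counts as a hit.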